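Start with what the drawing alone can vouch for: `Cl/[CH:7]=[CH:6]/[CH:2]=[O:3].CO/[CH:1]=[CH:4]/C>>CO[C@H:1]1[O:3][CH:2]=[CH:6][C@@H:7](Cl)[C@@H:4]1C`. The chlorine stands on C7, and C2 is the carbon double-bonded to O3. In the other molecule, the methoxy group stands on C1 and the methyl group on C4. Which bonds must change? As drawn, C7-C4 forms and O3-C1 forms. C2-O3 drops to a single bond, C7-C6 drops to a single bond, C4-C1 drops to a single bond, and C6-C2 rises to a double bond.

The step drawn here, read from left to right, is a hetero-Diels-Alder reaction of a heterodiene with an alkene. The donor group on the alkene sits under the heterodiene's two inner atoms, and the group on the alkene's other carbon points away from them. At the saddle point the reacting atoms form a ring of six atoms, and the arrangement is exo for the methyl group and endo for the methoxy group.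

What stands behind that saddle point? It and the minima on both sides were optimised at B3LYP-D3(BJ)/def2-SVP, and every other level here is a single point on those geometries. The barrier of this step is a barrier at some level. How high is it at the geometry's own level? How far does the number differ at each of the others? And what of the reaction energy?

One convention has to be fixed before any energy is quoted: the setting, unless another is named: electronic energy, B3LYP-D3(BJ)/def2-SVP, the gas phase, with a barrier measured from the separated molecules.

Take the checks one at a time. For the first, in electronic energy in the gas phase, the change from B3LYP-D3(BJ)/def2-SVP to B3LYP/6-31G(d)//B3LYP-D3(BJ)/def2-SVP raises the barrier, counted from the separated molecules, by 8.9 kcal/mol. Next, with the basis set of that check held and the functional's name replaced, in electronic energy in the gas phase, the change from B3LYP-D3(BJ)/def2-SVP to M06-2X/6-31G(d)//B3LYP-D3(BJ)/def2-SVP raises the barrier, counted from the separated molecules, by 2.8 kcal/mol. Now keep that functional's name and replace the basis set: in electronic energy in the gas phase, the change from B3LYP-D3(BJ)/def2-SVP to M06-2X/def2-TZVP//B3LYP-D3(BJ)/def2-SVP raises the barrier, counted from the separated molecules, by 6.4 kcal/mol. The last check returns to the basis set of the geometry's own level: in electronic energy in the gas phase, the change from B3LYP-D3(BJ)/def2-SVP to ωB97X-D/def2-SVP//B3LYP-D3(BJ)/def2-SVP raises the barrier, counted from the separated molecules, by 3.6 kcal/mol.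

Shifts alone leave the height itself open, and a height is what a paper quotes. How high, then, is the saddle point at each level? In the calculation, with the saddle point and the minima on both sides kept as optimised at B3LYP-D3(BJ)/def2-SVP, the barrier in electronic energy above the separated molecules in the gas phase comes to 10.4 kcal/mol at B3LYP-D3(BJ)/def2-SVP, 19.3 kcal/mol at B3LYP/6-31G(d), 13.2 kcal/mol at M06-2X/6-31G(d), 16.8 kcal/mol at M06-2X/def2-TZVP and 14.0 kcal/mol at ωB97X-D/def2-SVP.

That leaves the two ends of the path. What separates the molecules on the left of the step from the molecule on the right? The calculation assigns the step a -34.9 kcal/mol reaction energy between the separate, relaxed molecules of the two sides, in electronic energy at B3LYP-D3(BJ)/def2-SVP in the gas phase. Beside it stands a -26.9 kcal/mol reaction energy between the separate, relaxed molecules of the two sides, in electronic energy at B3LYP/6-31G(d)//B3LYP-D3(BJ)/def2-SVP in the gas phase. The next pair of levels gives a -41.6 kcal/mol reaction energy between the separate, relaxed molecules of the two sides, in electronic energy at M06-2X/6-31G(d)//B3LYP-D3(BJ)/def2-SVP in the gas phase and a -35.7 kcal/mol reaction energy between the separate, relaxed molecules of the two sides, in electronic energy at M06-2X/def2-TZVP//B3LYP-D3(BJ)/def2-SVP in the gas phase. The remaining level gives a -39.9 kcal/mol reaction energy between the separate, relaxed molecules of the two sides, in electronic energy at ωB97X-D/def2-SVP//B3LYP-D3(BJ)/def2-SVP in the gas phase.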